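The problem as it is set concerns the step `C/C=[C:5](C)/[N:8]=[C:9](/C)[NH:6]C>>C/C=[C:5](\C)[NH:6]C.C[C:9]#[N:8]`, in which one molecule gives two. How high is the barrier, and what are the lengths of N6-C5, C5-N8 and N6-C9 at the transition state? On the convention of the answer: barriers are counted from the reactant as the data set optimised it on its own; unless something else is named they are given in electronic energy, in the gas phase, at B3LYP-D3/TZVP. The RGD1 data set gives the energies, at B3LYP-D3/TZVP; ours, on the set's geometries, are the bond orders and charges, at B3LYP-D3(BJ)/def2-SVP; the set assigned the saddle point to this reaction with a trained classifier, and it reports no path followed from it at a DFT level.

The solution begins with the drawn structures. In the reactant `C/C=[C:5](C)/[N:8]=[C:9](/C)[NH:6]C`, the alkenyl carbon C5 is bonded to N8, N8 is doubly bonded to C9, and C9 bears a methyl group and the nitrogen N6, which carries a hydrogen and a methyl group. In the products, C5 is bonded to N6 in `C/C=[C:5](\C)[NH:6]C`, and C9 and N8 share a triple bond in `C[C:9]#[N:8]`. Between these pictures N6-C5 forms, C5-N8 breaks and N6-C9 breaks. The reacting atoms C5, N8, C9 and N6 make a ring of four atoms at the transition state. Three questions are then left to the solver: what the ring costs, where C5 stands between the two nitrogens, and what has become of the bond between N6 and C9.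

On the cost, the forecaster reasoned that a shift through a four-membered ring is electronically disfavoured. It thought that N6 would act as a good nucleophile toward C5, and that this would soften the cost. The forecaster judged that breaking two strong bonds would leave the step uphill overall, so that the barrier should be of the size expected for four-centre shifts. The calculation gives a barrier in electronic energy at B3LYP-D3/TZVP in the gas phase (above the reactant as the data set optimised it on its own) that comes to 79.4 kcal/mol. On the height: the blind forecast of 45.0 kcal/mol for the barrier in electronic energy at B3LYP-D3/TZVP in the gas phase (above the reactant as the data set optimised it on its own) lies 34.4 kcal/mol under the calculated value. The balance between the two sides is a 9.2 kcal/mol reaction energy in electronic energy at B3LYP-D3/TZVP in the gas phase (between the molecules of the two sides, each as the data set optimised it on its own). For the way back the calculation gives a reverse barrier in electronic energy at B3LYP-D3/TZVP in the gas phase (above the separate products, each as the data set optimised it on its own) that comes to 70.2 kcal/mol.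

On the place of C5, the forecaster expected the breaking bond to be well stretched but not gone. It reasoned that C5 would be bound more strongly to the nitrogen it leaves than to the one it approaches, so that the forming bond should be the longer of the two. In the calculated geometry, C5-N8 at the transition state, 1.88 Å, is longer than N6-C5, 1.73 Å. The guess that the forming bond would be the longer of the two did not hold. On the forming bond: the blind forecast of 2.05 Å for N6-C5 at the transition state is 0.32 Å longer than the calculated value. On the breaking bond: the forecast of 1.95 Å for C5-N8 is 0.07 Å longer than the calculated value and counts as a hit.

The third bond of the ring, N6-C9, needs a look of its own. For the lengths, N6-C9 at the transition state, 1.50 Å, is shorter than C5-N8, 1.88 Å. A length alone does not tell how much bonding is present, and the bond orders speak to that; bond orders are Wiberg bond orders in the IAO basis and charges are IAO charges, at B3LYP-D3(BJ)/def2-SVP on the data set's geometries. For the two breaking bonds, the bond order of N6-C9 at the transition state, 0.86, is larger than that of C5-N8, 0.52. The bond to the migrating carbon shows an N6-C5 bond order of 0.63 at the transition state, and the nitrile in the making shows a C9-N8 bond order of 2.02. As shares of the change between the two sides: N6-C5 has made 57% of its change in bond order, and N6-C9 has made 26% of its change in bond order. For the two bonds at N6, N6-C5 is further along than N6-C9 at the transition state. Over the ring as a whole, on average the three forming and breaking bonds stand at 45% of their change in bond order at the transition state, and the saddle point is central.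

What is shown is one saddle point and the minima on either side of it, each a separate picture.

In short: a barrier of 79.4 kcal/mol in electronic energy at B3LYP-D3/TZVP in the gas phase (above the reactant as the data set optimised it on its own); N6-C5 at 1.73 Å and C5-N8 at 1.88 Å and N6-C9 at 1.50 Å at the transition state.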